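The bicyclic reactant in `O=[C:1]1[C@@H:3]2[C@@H](c3cccs3)C[C@@H:5]([CH:7]=[CH:8]2)[O:9]1>>O=[C:1]=[O:9].c1csc([C@H]2C[CH:5]=[CH:7][CH:8]=[CH:3]2)c1` carries a thiophene ring on the carbon next to C3 and a methylene group next to C5. C3 is also bonded to the carbonyl carbon C1 and to the alkene carbon C8, while C5 is bonded to O9 and to the alkene carbon C7. A two-atom bridge of C1 and O9 thus spans a six-membered carbon ring, and the thiophene ring stands on that carbon ring, outside the bridge.

As drawn, from left to right, this step is a retro-Diels-Alder loss of carbon dioxide from the bicyclic adduct of a 2-pyrone and an alkene.

Reading the two sides of the drawing, C3-C1 and C5-O9 break, and the bridge leaves as carbon dioxide. O9-C1 rises to a double bond. In the six-membered ring that remains, C8-C7 drops to a single bond, and C3-C8 and C7-C5 each rise to a double bond.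

The saddle point and the minima on both sides were optimised at B3LYP-D3(BJ)/def2-SVP, and every other level here is a single point on those structures. How high is the barrier at each level? How large is the reaction energy at each? How far does each value lie from that of the level that supplied the structures?

Unless something else is named, an energy here is an electronic energy at B3LYP-D3(BJ)/def2-SVP in the gas phase and a barrier is counted from the reactant at its lowest located minimum. For this loss of carbon dioxide, the calculation gives a 31.8 kcal/mol barrier at B3LYP-D3(BJ)/def2-SVP in the gas phase, in electronic energy, above the reactant at its lowest located minimum. Taking away the dispersion term yields a 32.2 kcal/mol barrier at B3LYP/def2-SVP//B3LYP-D3(BJ)/def2-SVP in the gas phase, in electronic energy, above the reactant at its lowest located minimum. Changing the basis set yields a 31.0 kcal/mol barrier at B3LYP-D3(BJ)/6-31G(d)//B3LYP-D3(BJ)/def2-SVP in the gas phase, in electronic energy, above the reactant at its lowest located minimum.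

Now the two sides of the reaction as separate molecules. The level of the structures yields a -2.5 kcal/mol reaction energy at B3LYP-D3(BJ)/def2-SVP in the gas phase, in electronic energy, between the separate, relaxed molecules of the two sides. Taking away the dispersion term yields a -9.2 kcal/mol reaction energy at B3LYP/def2-SVP//B3LYP-D3(BJ)/def2-SVP in the gas phase, in electronic energy, between the separate, relaxed molecules of the two sides. Changing the basis set yields a -0.9 kcal/mol reaction energy at B3LYP-D3(BJ)/6-31G(d)//B3LYP-D3(BJ)/def2-SVP in the gas phase, in electronic energy, between the separate, relaxed molecules of the two sides.

What remains is the size of each shift in the barrier, taken in the same sequence of levels. At B3LYP-D3(BJ)/def2-SVP, in electronic energy, the D3(BJ) dispersion term moves the barrier, counted from the reactant at its lowest located minimum, by 0.4 kcal/mol: the two values count as about the same. For the change of basis set, with B3LYP-D3(BJ)/def2-SVP as the reference, B3LYP-D3(BJ)/6-31G(d)//B3LYP-D3(BJ)/def2-SVP moves the barrier, counted from the reactant at its lowest located minimum, by no more than 0.8 kcal/mol, in electronic energy in the gas phase: the two values count as about the same.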